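Bonds to make in `CS(=O)(=O)[N:2]=[N+:3]=[N-:9].CC(=O)[C:1]#[CH:6]>>CC(=O)[c:1]1[n:2](S(C)(=O)=O)[n:3][n:9][cH:6]1`: N2-C1 and N9-C6. The drawing marks nothing as breaking. N2 is the azide nitrogen that carries the methanesulfonyl group, and N9 is the terminal nitrogen of the azide. C1 is the alkyne carbon that carries the acetyl group, and C6 is the alkyne carbon that carries the hydrogen. So the sulfonyl-bearing nitrogen ends up bonded to the acetyl-bearing carbon, and N3 stays between N2 and N9. The product holds a five-membered ring of three nitrogens and two carbons.

The step drawn here, read from left to right, is a 1,3-dipolar cycloaddition of an azide to an alkyne.

Questions for myself: how high is the climb from the two separated molecules to the saddle point? And when somebody quotes "the barrier", which number do they mean, given that one saddle point can carry several? What does each kind of energy do to that number?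

Convention for these notes: the level is ωB97M-V/def2-TZVP//B3LYP-D3(BJ)/def2-SVP in the gas phase, the energies are given in electronic energy and a barrier is counted from the separated molecules, unless something else is named. On that footing the step has a barrier of 16.8 kcal/mol at ωB97M-V/def2-TZVP//B3LYP-D3(BJ)/def2-SVP in the gas phase, in electronic energy, above the separated molecules. Start there and walk through the kinds of energy, one at a time.

Zero-point energy comes in now, and the step has a barrier of 17.8 kcal/mol at ωB97M-V/def2-TZVP//B3LYP-D3(BJ)/def2-SVP in the gas phase, in electronic energy with zero-point energy, above the separated molecules. Then enthalpy, where the calculation puts the step at a barrier of 17.3 kcal/mol at ωB97M-V/def2-TZVP//B3LYP-D3(BJ)/def2-SVP in the gas phase, in enthalpy, above the separated molecules. The barrier, counted from the separated molecules, moves by 0.5 kcal/mol when enthalpy takes the place of electronic energy at B3LYP-D3(BJ)/def2-SVP in the gas phase: the two values count as about the same.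

Note for later: the free energy of activation is the difference in free energy between the saddle point and the starting molecules, each taken in a stated standard state at a stated temperature.

In the plain harmonic form, with the pressure standard state, the step carries a barrier of 31.2 kcal/mol at ωB97M-V/def2-TZVP//B3LYP-D3(BJ)/def2-SVP in the gas phase, in free energy (harmonic, 1 atm), above the separated molecules. The barrier, counted from the separated molecules, rises by 14.4 kcal/mol when free energy (harmonic, 1 atm) takes the place of electronic energy at B3LYP-D3(BJ)/def2-SVP in the gas phase. Low modes are next: treated after Grimme, they give a barrier of 31.5 kcal/mol at ωB97M-V/def2-TZVP//B3LYP-D3(BJ)/def2-SVP in the gas phase, in free energy (low modes after Grimme, 1 atm), above the separated molecules. Switching the standard state from pressure to concentration, the harmonic form gives a barrier of 29.3 kcal/mol at ωB97M-V/def2-TZVP//B3LYP-D3(BJ)/def2-SVP in the gas phase, in free energy (harmonic, 1 M), above the separated molecules. The Grimme treatment on that same standard state gives a barrier of 29.6 kcal/mol at ωB97M-V/def2-TZVP//B3LYP-D3(BJ)/def2-SVP in the gas phase, in free energy (low modes after Grimme, 1 M), above the separated molecules.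

Where does the step lead? The step has a -58.8 kcal/mol reaction energy at ωB97M-V/def2-TZVP//B3LYP-D3(BJ)/def2-SVP in the gas phase, in electronic energy, between the minima at the two ends of the path. It shows a -59.4 kcal/mol reaction energy at B3LYP-D3(BJ)/def2-SVP in the gas phase, in electronic energy, between the minima at the two ends of the path.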